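Let us start with what hangs on the reacting atoms. The reactant is `C=[C:1]=[C:7](C)[CH:3](N)[NH2:2]`. C3 is a saturated carbon that carries a hydrogen and two amino groups; one of these is N2, the other is a bystander. C3 is bonded to C7, which bears a methyl group and is one end of the allene. C1 is the central allene carbon, and beyond it sits the terminal methylene end. The product is `C=[C:1]1[C:7](C)([NH2:2])[CH:3]1N`, a three-membered ring of C1, C7 and C3 with the methylene group still attached to C1 from outside.

Which bonds must change to get there? C3-C1 forms and closes the ring. C7-N2 forms, and C3-N2 breaks, so the amino group moves from one carbon to its neighbour. C7-C1 drops to a single bond. At the saddle point the reacting atoms C1, C7, N2 and C3 make up a ring of four atoms.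

Before we look at any number, let us hear a forecaster who saw only the structures. The forecaster reasoned that the lone pair of the second amino group on C3 could push N2 out, so that C3-N2 should stretch before any carbon-carbon bond exists. It reasoned that C3 would then lean toward C1, and that N2 would be recaptured by C7 while the ring closes. The forecaster pictured cleavage running ahead with closure and recapture as a second phase, so it expected a path in two stages through a single saddle point. The forecaster thought that charge separation without a solvent and a costly ring should put the product above the reactant, so the transition state should be late. On the height, the forecaster expected a costly climb and named a value for it.

Now we walk the path. Two conventions go on the board: the level is B3LYP-D3(BJ)/def2-SVP in the gas phase and the energies are given in electronic energy, unless something else is named; a barrier is counted from the minimum at the reactant end of the path, and by bond order is meant the Wiberg bond order in the IAO basis.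

Where is the top? In the calculation the transition state lies at 34% of the stretch of the path in which the bonds change. The climb to it appears as a barrier in electronic energy above the minimum at the reactant end of the path at B3LYP-D3(BJ)/def2-SVP in the gas phase that comes to 69.2 kcal/mol. Beside it we write the second level, which yields a barrier in electronic energy above the minimum at the reactant end of the path at ωB97M-V/def2-TZVP//B3LYP-D3(BJ)/def2-SVP in the gas phase that comes to 68.5 kcal/mol. In terms of height, the blind forecast of 44.0 kcal/mol for the barrier in electronic energy above the minimum at the reactant end of the path at B3LYP-D3(BJ)/def2-SVP in the gas phase lies 25.2 kcal/mol under the calculated value.

What does the molecule look like once we are past the top? Let us watch where N2 stands between its two carbons and how close C3 has come to C1: at 51% of the stretch of the path in which the bonds change the electronic energy at B3LYP-D3(BJ)/def2-SVP in the gas phase is 62.3 kcal/mol above the minimum at the reactant end of the path, with C3-C1 at 2.29 Å (bond order 0.33), C7-N2 at 1.48 Å (0.93), C3-N2 at 2.24 Å (0.14).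

What remains to look at is the ring bond itself and the distance of N2 from its old partner. At the end of the stretch, at 100% of that stretch the energy is 31.8 kcal/mol, with C3-C1 at 1.70 Å (bond order 0.83), C7-N2 at 1.44 Å (1.01), C3-N2 at 2.50 Å (0.02).

Now the sequence of the bonds. For the amino group's arrival and the ring closure, along the path C7-N2 changes before C3-C1. The recapture of N2 thus runs ahead of the closure, not alongside it as the forecaster had guessed. Regarding departure and closure, the blind forecast that C3-N2 would change before C3-C1 along the path holds: along the path C3-N2 changes before C3-C1. The forecast that the path would run in two stages does not hold: the path runs in one stage. As to where the saddle point sits, the forecast that the transition state would be late does not hold: judged by how far the bond changes have come, the transition state is central.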